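`C[C:3](=O)[O:7]/[CH:4]=[CH:2]\[C:5](c1ccccc1)=[O:8]`

A: An acetyl group sits on O7, the oxygen carried by C4, and C4 is double-bonded to C2. C2 is joined to C5, a ketone carbon that bears the phenyl group and O8.

B: And the reaction as drawn?

A: It is `C[C:3](=O)[O:7]/[CH:4]=[CH:2]\[C:5](c1ccccc1)=[O:8]>>C[C:3](=O)[O:8]/[C:5](c1ccccc1)=[CH:2]\[CH:4]=[O:7]`. O8-C3 forms and O7-C3 breaks. C5-C2 rises to a double bond, as does C4-O7, while O8-C5 and C2-C4 each drop to a single bond.

B: What class of step is that?

A: The step drawn here, read from left to right, is a 1,5-shift of an acyl group between the two oxygens of an enol ester of a 1,3-dicarbonyl compound.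

B: What would one expect for the climb from the structures alone?

A: The forecaster pictured O8 attacking C3 in a cyclic transition state. The forecaster reasoned that the acetyl carbonyl would make C3 electrophilic. The forecaster judged O8 a moderately good nucleophile. The forecaster reasoned that O7 would be a good leaving group because the new aldehyde carbonyl would absorb its electrons. Bending the chain into the ring and losing planarity at the acetyl carbon should add to the barrier.

B: And the balance between the two ends?

A: The forecaster reasoned that the two sides would be closely balanced. The product would trade the phenyl ketone for a less favourable aldehyde, but it would gain conjugation of the phenyl ring with the new double bond at C5. The forecaster concluded that the product should lie above the reactant, since aldehydes would be less stabilised than aryl ketones.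

B: Then to the energies. What is the convention?

A: Barriers are counted from the reactant at its lowest located minimum; unless something else is named they are given in electronic energy, in the gas phase, at ωB97M-V/def2-TZVP//B3LYP-D3(BJ)/def2-SVP.

B: And the first figure?

A: The calculation gives a 16.0 kcal/mol barrier in electronic energy above the reactant at its lowest located minimum at ωB97M-V/def2-TZVP//B3LYP-D3(BJ)/def2-SVP in the gas phase. On the height, the blind forecast of 23.0 kcal/mol for the barrier in electronic energy above the reactant at its lowest located minimum at ωB97M-V/def2-TZVP//B3LYP-D3(BJ)/def2-SVP in the gas phase was 7.0 kcal/mol too high.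

B: What is the next kind of energy?

A: Next comes a 15.4 kcal/mol barrier in electronic energy with zero-point energy above the reactant at its lowest located minimum at ωB97M-V/def2-TZVP//B3LYP-D3(BJ)/def2-SVP in the gas phase.

B: And after that?

A: The saddle point then has a 14.8 kcal/mol barrier in enthalpy above the reactant at its lowest located minimum at ωB97M-V/def2-TZVP//B3LYP-D3(BJ)/def2-SVP in the gas phase.

B: And in free energy?

A: There the saddle point has a 17.7 kcal/mol barrier in free energy (harmonic, 1 atm) above the reactant at its lowest located minimum at ωB97M-V/def2-TZVP//B3LYP-D3(BJ)/def2-SVP in the gas phase.

B: Does the standard state matter?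

A: With that change the saddle point carries a 17.7 kcal/mol barrier in free energy (harmonic, 1 M) above the reactant at its lowest located minimum at ωB97M-V/def2-TZVP//B3LYP-D3(BJ)/def2-SVP in the gas phase.

B: What about soft vibrations?

A: The treatment after Grimme gives each vibration an entropy between that of a harmonic oscillator and that of a free rotor, closer to the rotor the softer the vibration, while zero-point energy and enthalpy stay harmonic. Treated so, the saddle point has a 16.7 kcal/mol barrier in free energy (low modes after Grimme, 1 atm) above the reactant at its lowest located minimum at ωB97M-V/def2-TZVP//B3LYP-D3(BJ)/def2-SVP in the gas phase. Its counterpart is a 16.7 kcal/mol barrier in free energy (low modes after Grimme, 1 M) above the reactant at its lowest located minimum at ωB97M-V/def2-TZVP//B3LYP-D3(BJ)/def2-SVP in the gas phase.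

B: Does the count depend on where it starts?

A: The path from the saddle point offers a 14.4 kcal/mol barrier in electronic energy above the minimum at the reactant end of the path at ωB97M-V/def2-TZVP//B3LYP-D3(BJ)/def2-SVP in the gas phase.

B: Where does the step lead?

A: The path ends with a 0.8 kcal/mol reaction energy in electronic energy between the minima at the two ends of the path at ωB97M-V/def2-TZVP//B3LYP-D3(BJ)/def2-SVP in the gas phase. Beside it stands a -0.1 kcal/mol reaction energy in electronic energy between the minima at the two ends of the path at B3LYP-D3(BJ)/def2-SVP in the gas phase. Then comes a 2.3 kcal/mol reaction energy in electronic energy between the separate, relaxed molecules of the two sides at ωB97M-V/def2-TZVP//B3LYP-D3(BJ)/def2-SVP in the gas phase. The blind forecast of 2.0 kcal/mol for the reaction energy in electronic energy between the separate, relaxed molecules of the two sides at ωB97M-V/def2-TZVP//B3LYP-D3(BJ)/def2-SVP in the gas phase was 0.3 kcal/mol too low, which counts as a hit.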